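Notes on this step, for later use. The reaction as drawn: `O[CH-:5][NH+:6]=[C:7]1CC1.C[CH3:3]>>C[CH2:3][CH:5](O)[NH:6][CH:7]1CC1`. Bonds to track: C5-C3 forms, C7-H3 forms, C3-H3 breaks. So H3 leaves C3 and ends up on C7, while C3 ends up on C5. The ethane on the left supplies both C3 and H3. In the other molecule, C5 carries the hydroxyl group and a formal negative charge, N6 carries a formal positive charge, and N6 is double-bonded to C7, a ring carbon. On the right no formal charges are drawn. The three-membered ring is there on both sides of the arrow.

Two things are open. How high is the saddle point for this change? And how far does that number differ from level to level?

The saddle point and the minima on both sides were optimised at B3LYP-D3(BJ)/def2-SVP, in gas phase; every other level here is a single point on those geometries. Unless something else is named, an energy here is an electronic energy at B3LYP-D3(BJ)/def2-SVP in the gas phase, and a barrier is counted from the separated molecules. Start with the geometry's own level, where the step has a barrier in electronic energy above the separated molecules at B3LYP-D3(BJ)/def2-SVP in the gas phase that comes to 19.4 kcal/mol.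

Next comes the level whose name differs only by the dispersion suffix, on the same basis set. What does this saddle point give there? On the same geometries the step has a barrier in electronic energy above the separated molecules at B3LYP/def2-SVP//B3LYP-D3(BJ)/def2-SVP in the gas phase that comes to 25.1 kcal/mol. Set against B3LYP-D3(BJ)/def2-SVP, B3LYP/def2-SVP//B3LYP-D3(BJ)/def2-SVP raises the barrier, counted from the separated molecules, by 5.7 kcal/mol, both in electronic energy in the gas phase.

Now a different functional on a different basis set. For this step the calculation arrives at a barrier in electronic energy above the separated molecules at M06-2X/def2-TZVP//B3LYP-D3(BJ)/def2-SVP in the gas phase that comes to 22.1 kcal/mol. Set against B3LYP-D3(BJ)/def2-SVP, M06-2X/def2-TZVP//B3LYP-D3(BJ)/def2-SVP raises the barrier, counted from the separated molecules, by 2.7 kcal/mol, both in electronic energy in the gas phase.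

The last level keeps that basis set and changes the functional once again. Here the step comes out with a barrier in electronic energy above the separated molecules at ωB97M-V/def2-TZVP//B3LYP-D3(BJ)/def2-SVP in the gas phase that comes to 20.9 kcal/mol. Set against B3LYP-D3(BJ)/def2-SVP, ωB97M-V/def2-TZVP//B3LYP-D3(BJ)/def2-SVP raises the barrier, counted from the separated molecules, by 1.5 kcal/mol, both in electronic energy in the gas phase.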